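`CO[C:8]1=[C:7](F)[CH2:6][S:3](=O)(=O)[CH2:9]1`

Start with the groups. C8 carries a methoxy group and C7 a fluorine, with a double bond between them. Beside C7 stands the methylene C6, beside C8 the methylene C9, and both methylenes are bonded to S3, which bears two oxygens. The whole is a five-membered ring. Here is the step as drawn: `CO[C:8]1=[C:7](F)[CH2:6][S:3](=O)(=O)[CH2:9]1>>CO[C:8]([C:7](F)=[CH2:6])=[CH2:9].O=[S:3]=O`.

As drawn, from left to right, this step is a cheletropic loss of sulfur dioxide from a 3-sulfolene to a diene.

What has to change? C6-S3 breaks and C9-S3 breaks. C6-C7 rises to a double bond, C8-C9 rises to a double bond, and C7-C8 drops to a single bond.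

What would you guess for the energies? The forecaster reasoned from the unsubstituted ring. The forecaster judged that groups on C7 and C8 should do little to the bonds that break. The forecaster expected the methoxy group to favour the conjugated diene slightly. Fluorine should do the same more weakly, and the two neighbours should give back part of that gain. The forecaster expected only a small lowering of the barrier from that parent ring. The forecaster expected the reaction energy to be uphill, since two bonds to sulfur would be traded for one extra pi bond and a weak gain of conjugation. The same slight help to the diene should leave that cost a bit below the parent value.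

So how high is the barrier? What follows is electronic energy at ωB97M-V/def2-TZVP on geometries from B3LYP-D3(BJ)/def2-SVP in the gas phase wherever nothing else is named, with each barrier counted from the reactant at its lowest located minimum. The calculation finds a 32.4 kcal/mol barrier in electronic energy above the reactant at its lowest located minimum at ωB97M-V/def2-TZVP//B3LYP-D3(BJ)/def2-SVP in the gas phase. The blind forecast of 34.0 kcal/mol for the barrier in electronic energy above the reactant at its lowest located minimum at ωB97M-V/def2-TZVP//B3LYP-D3(BJ)/def2-SVP in the gas phase came out 1.6 kcal/mol too high, which counts as a hit.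

Now, where do you start counting? A path also has a minimum at its reactant end, and that is a starting point of its own. Here the climb comes out as a 30.3 kcal/mol barrier in electronic energy above the minimum at the reactant end of the path at ωB97M-V/def2-TZVP//B3LYP-D3(BJ)/def2-SVP in the gas phase.

What if you keep the geometries and change the method? On the geometries optimised at B3LYP-D3(BJ)/def2-SVP, the saddle point's and those of the minima on both sides, the barrier in electronic energy above the reactant at its lowest located minimum in the gas phase comes to 19.5 kcal/mol at B3LYP-D3(BJ)/def2-SVP, 21.9 kcal/mol at B3LYP-D3(BJ)/6-31G(d), 27.4 kcal/mol at ωB97X-D/6-311+G(d,p), 27.3 kcal/mol at ωB97X-D/def2-SVP and 32.4 kcal/mol at ωB97M-V/def2-TZVP. What does each shift come to? Set against B3LYP-D3(BJ)/def2-SVP, B3LYP-D3(BJ)/6-31G(d)//B3LYP-D3(BJ)/def2-SVP raises the barrier, counted from the reactant at its lowest located minimum, by 2.4 kcal/mol, both in electronic energy in the gas phase. Next, set against B3LYP-D3(BJ)/def2-SVP, ωB97X-D/def2-SVP//B3LYP-D3(BJ)/def2-SVP raises the barrier, counted from the reactant at its lowest located minimum, by 7.8 kcal/mol, both in electronic energy in the gas phase. Finally, set against B3LYP-D3(BJ)/def2-SVP, ωB97X-D/6-311+G(d,p)//B3LYP-D3(BJ)/def2-SVP raises the barrier, counted from the reactant at its lowest located minimum, by 7.9 kcal/mol, both in electronic energy in the gas phase.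

Where does the step lead? The calculation arrives at a 5.9 kcal/mol reaction energy in electronic energy between the minima at the two ends of the path at ωB97M-V/def2-TZVP//B3LYP-D3(BJ)/def2-SVP in the gas phase. Beside it stands a -8.2 kcal/mol reaction energy in electronic energy between the minima at the two ends of the path at B3LYP-D3(BJ)/def2-SVP in the gas phase. Then comes a 9.5 kcal/mol reaction energy in electronic energy between the separate, relaxed molecules of the two sides at ωB97M-V/def2-TZVP//B3LYP-D3(BJ)/def2-SVP in the gas phase. The blind forecast of 14.0 kcal/mol for the reaction energy in electronic energy between the separate, relaxed molecules of the two sides at ωB97M-V/def2-TZVP//B3LYP-D3(BJ)/def2-SVP in the gas phase came out 4.5 kcal/mol too high.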